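Groups at the reacting atoms, straight off the drawing: `C/[N:4]=[N+:7](\C)[N-:3]C(=O)C(F)(F)F.C1[CH:2]=[CH:1]1>>C[N:4]1[N:7](C)[N:3](C(=O)C(F)(F)F)[C@@H:1]2C[C@H:2]12`. The step drawn here, read from left to right, is a 1,3-dipolar cycloaddition of an azimine to an alkene.

On the left, the azimine is an open chain of three nitrogens, N4, N7 and N3. N4 carries a methyl group and is double-bonded to N7. N7, the middle atom, carries a second methyl group and the formal plus charge. N3 carries the formal minus charge and a trifluoroacetyl group, attached through its carbonyl carbon. The alkene partner is cyclopropene: C1 and C2 are the double-bonded pair, each with one hydrogen, and a methylene group bonded to both closes a three-membered ring. On the right stands one bicyclic molecule with no formal charges. N4-C2 is a new bond, and N3-C1 is a new bond. N4-N7 drops to a single bond, and C2-C1 drops to a single bond. The five-membered ring holds N4, N7, N3, C1 and C2, and it shares the C2-C1 edge with a cyclopropane ring. On this side, N3 has three single bonds: to N7, to C1 and to the carbonyl carbon. N4 has its three to N7, to C2 and to its methyl group.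

By reaction energy is meant the difference between the separate, relaxed molecules of the two sides; only the level of the energy changes: the geometries are those of B3LYP-D3(BJ)/def2-SVP; electronic energies in the gas phase are used throughout. This step's reaction energy is -64.1 kcal/mol at B3LYP-D3(BJ)/def2-SVP and -54.6 kcal/mol at B3LYP-D3(BJ)/def2-TZVP; that is a shift of +9.5 kcal/mol. Among the 232 steps counted for this class, the shift has a median of +10.0 kcal/mol, eight of ten from +8.5 kcal/mol to +11.5 kcal/mol; among those counted, this step lies inside that span. For a further step of this class, the estimate of the reaction energy at B3LYP-D3(BJ)/def2-TZVP is the value at B3LYP-D3(BJ)/def2-SVP plus 10.0 kcal/mol, usually to within 1.5 kcal/mol, as far as that span reaches from the median; the margin tells how well the one level can stand in for the other in this class, not how accurate either is. For this step the rule yields -64.1 kcal/mol plus 10.0 kcal/mol, that is -54.1 kcal/mol; at B3LYP-D3(BJ)/def2-TZVP the calculation gives -54.6 kcal/mol; the difference, 0.5 kcal/mol, is inside the margin.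

How often such an estimate holds was counted on some computed cases of the class; for further cases it may hold less often.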